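Start with this reaction, labels on the reacting atoms: `c1cc([C@@H:3]2[CH:6]=[CH:1][CH2:7][N:2]=[N:9]2)co1>>c1cc(/[CH:3]=[CH:6]\[CH:1]=[CH2:7])co1.[N:9]#[N:2]`. What sits on those atoms? C3 carries one hydrogen and a furan ring, attached through the furan carbon once removed from the oxygen, and its two neighbours in the other ring are N9 and C6. N9 is double-bonded to N2, so you have an azo unit inside the ring. N2 is bonded to C7, a methylene carbon with two hydrogens. C7 is joined to C1, C1 is double-bonded to C6, and C6 is bonded to C3, which completes the ring. Count the members: you get a ring of six atoms, four carbons and two nitrogens.

What do you find on the right-hand side? The ring is gone. There is a chain of four carbons, C3, C6, C1 and C7, with the furan ring at its C3 end, and there is a molecule of dinitrogen built from N2 and N9. Which bonds must go? Two bonds tie the nitrogens to carbon: C3-N9 breaks and C7-N2 breaks. The remainder is bookkeeping of bond orders as drawn: C3-C6 rises to a double bond, C1-C7 rises to a double bond, C6-C1 drops to a single bond, and N2-N9 rises to a triple bond. Now compare the two carbons that lose nitrogen. C3 bears the furan ring, and C7 bears only hydrogens. C3 is also a stereocentre with four different groups; in the product it is a doubly bonded carbon, and the drawing has the furan ring and C1 cis across C3-C6.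

How high is the barrier for this step? Each number in a solvent rests on single points at the gas-phase geometries, in electronic energy at B3LYP-D3(BJ)/def2-SVP, and is set against the gas phase; the barrier is counted from the minimum at the reactant end of the path; up to 0.5 kcal/mol counts as about the same. For this loss of dinitrogen the calculation finds a barrier of 8.5 kcal/mol in the gas phase. In the conductor-like model acetonitrile raises the barrier by 2.3 kcal/mol and toluene raises it by 1.3 kcal/mol. In SMD acetonitrile raises the barrier by 2.9 kcal/mol and toluene raises it by 1.5 kcal/mol. Between the conductor-like model and SMD the barrier differs most for acetonitrile: by 0.6 kcal/mol, SMD's being the higher. The charges are IAO charges. The labelled atoms are C3, the ring carbon bearing the furan ring, C6 and C1, the two alkene carbons of the ring, C7, the methylene carbon, and N2 and N9, the two azo nitrogens; at them C3-N9 and C7-N2 break, C3-C6 and C1-C7 rise to double bonds, C6-C1 drops to a single bond and N2-N9 rises to a triple bond. Signs aside, the labelled atoms bear about as much charge at the transition state as at the reactant end of the path. In every 100 steps computed alike whose labelled atoms bear about as much charge, signs aside, at the transition state, acetonitrile in the conductor-like model lowers the barrier in 51, raises it in 16 and leaves it about the same in 33: this step belongs to the 16 with the higher barrier; in SMD acetonitrile raises this step's barrier.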